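A: What can be said about this barrier before anything is computed for this molecule? Let us read the drawings and go on from there. The reactant is `C[CH2:7][NH:5][CH:9](N)[CH3:3]`, a chain in which N5 joins two carbons, C7 and C9.

B: And what hangs on those two carbons?

A: C7 carries the hydrogen H7 and a methyl group. C9 carries an amino group and the methyl carbon C3. The products are `C/[CH:7]=[NH+:5]\[CH-:9]N` and `[CH4:3]`, so methane leaves.

B: Then which bonds have to change?

A: C9-C3 breaks, C7-H7 breaks, and C3-H7 forms. In the drawn product C7-N5 rises to a double bond, N5 bears a positive formal charge and C9 a negative one. The reacting atoms H7, C7, N5, C9 and C3 form a ring of five atoms at the transition state.

B: Good. Is there a set of related reactions to lean on?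

A: There is one. What do the members share?

The members of the class share this much: C3-H7 forms, C9-C3 and C7-H7 break, and C9-N5 and C7-N5 change their bond order, from one reactant molecule, in the RGD1 data set, computed anew at B3LYP-D3(BJ)/def2-SVP. Nothing else is shared by rule. The numbers of the class are counted over 43 of the reactions of this class from the RGD1 data set that we have computed anew, each with a path of our own that joins its two ends.

B: Before you quote an energy, tell me the convention.

A: Here it is: what follows is electronic energy at ωB97M-V/def2-TZVP on geometries from B3LYP-D3(BJ)/def2-SVP in the gas phase wherever nothing else is named, with each barrier counted from the minimum at the reactant end of the path. The anchor is a median barrier of the class of 83.9 kcal/mol in electronic energy above the minimum at the reactant end of the path. Toward the upper end of the spread stands a 90th-percentile barrier of the class of 90.5 kcal/mol.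

B: What does that give for our molecule, with our molecule itself kept out of the count?

A: As for the forecast, the class card's estimate of 84.1 kcal/mol for the barrier in electronic energy above the minimum at the reactant end of the path at ωB97M-V/def2-TZVP//B3LYP-D3(BJ)/def2-SVP in the gas phase, made without this reaction, came out 3.9 kcal/mol too high.

B: How good is such a forecast over the whole set?

A: The test of leaving members out yields a mean absolute error of 5.2 kcal/mol for the card's own estimate of the barrier in electronic energy (the median of the other members), each member left out in turn. As a count, for 28% of the members the left-out estimate lies within two kcal/mol of the calculated barrier.

B: Now the reaction's own energies, plainly.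

A: For this molecule the calculation finds a barrier of 80.2 kcal/mol in electronic energy above the minimum at the reactant end of the path at ωB97M-V/def2-TZVP//B3LYP-D3(BJ)/def2-SVP in the gas phase. Across the path it has a reaction energy of 47.2 kcal/mol in electronic energy between the minima at the two ends of the path at ωB97M-V/def2-TZVP//B3LYP-D3(BJ)/def2-SVP in the gas phase.

B: On to the geometry of the saddle point. What lengths does the set offer for the three bonds?

A: The statistics include a median C3-H7 length of 1.47 Å at the transition states of the class, a median C9-C3 length of 2.60 Å and a 10th-percentile C7-H7 length of 1.31 Å.

B: And the forecasts for this case, bond by bond?

A: For the new bond to hydrogen, the class card's estimate of 1.47 Å for C3-H7 at the transition state, made without this reaction, came out 0.07 Å too short. For the carbon-carbon bond, the class card's estimate of 2.60 Å for C9-C3 at the transition state, made without this reaction, came out 0.08 Å too short. For the old bond to hydrogen, the class card's estimate of 1.36 Å for C7-H7 at the transition state, made without this reaction, came out 0.04 Å too long.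

B: Give me the calculated lengths side by side.

A: The optimised saddle point has 1.54 Å for C3-H7 and 2.68 Å for C9-C3 and 1.32 Å for C7-H7 at the transition state.

B: How far has the carbon-carbon bond come, set against the two bonds to H7? Say by what you judge that.

A: On the scale of progress, the bond orders are of Wiberg's kind, in the IAO basis, at B3LYP-D3(BJ)/def2-SVP. By that scale, at the transition state, C3-H7 is less advanced than C9-C3, and at the transition state, C7-H7 is less advanced than C9-C3.

B: Where along the path does the saddle point lie?

A: In the calculation the saddle point is central.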